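`[CuH:1]<-1(<-[C:2]2N(c3c(C)cccc3C)C=CN2c2c(cccc2C)C)<-[CH2:5]=[CH:3]1Cn1c(c2c(n(C)c1=O)nc(n2C)-c1ccccc1)=O`

A: What sits unchanged on both sides of this step?
B: The fused ring system with its phenyl group and its carbonyl groups, tied to C3 through a methylene group. The ring on Cu1, attached through C2, also comes through untouched.
A: Show me the whole thing.
B: Here it is: `[CuH:1]<-1(<-[C:2]2N(c3c(C)cccc3C)C=CN2c2c(cccc2C)C)<-[CH2:5]=[CH:3]1Cn1c(c2c(n(C)c1=O)nc(n2C)-c1ccccc1)=O>>[Cu:1]([C@@H:3](Cn1c(=O)c2n(C)c(nc2n(c1=O)C)-c1ccccc1)[CH3:5])<-[C:2]1N(C=CN1c1c(C)cccc1C)c1c(C)cccc1C`
A: What sits on the metal at the start?
B: In the starting complex Cu1 holds a dixylyl imidazolylidene carbene. Cu1 also carries H1 and the alkene C3-C5, held side-on.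
A: And the alkene itself?
B: C5 is a bare methylene carbon with two hydrogens. C3 carries one hydrogen and the methylene group that leads to the fused rings.
A: What happens to them?
B: The step is the shift of a hydride from copper to the end carbon of a bound alkene.
A: Which atoms take part?
B: By the drawing, C5-H1 forms, and Cu1-H1 and Cu1-C5 break. C3-C5 stays bonded throughout, as an alkene at the start and as a single bond at the end. In the product Cu1 sits on C3, and C5 has become a methyl group.
A: The drawing fixes that outcome, but who chose the direction of addition?
B: The direction of addition was fixed by the drawing and not chosen by the calculation, and the direction with Cu1 on C5 is not part of this account.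
A: Did any other reactive group get a trial?
B: No other reactive group of the molecule was examined.
A: Good, on to the calculation.
B: Behind both geometries and energies stands OrbMol v2, which is a neural network potential; OrbMol v2 approximates ωB97M-V/def2-TZVPD, and a small network taught at that level on like steps corrected both geometries and energies.
A: Which spin state applied?
B: The complex was taken as a singlet at all three points.
A: Walk me through the shape, starting with the hydrogen on the move.
B: In the first minimum Cu1-H1 is 1.57 Å, at the transition state 1.61 Å. At the saddle point C5-H1 stands at 1.55 Å.
A: How does the alkene sit on the metal meanwhile?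
B: Cu1-C5 is 2.04 Å in the first minimum and 2.02 Å at the saddle. C3-C5 is 1.38 Å in the first minimum and 1.45 Å at the saddle.
A: Where is the carbene carbon at the transition state?
B: Cu1-C2 reads 1.90 Å at the saddle point.
A: And what is the shape in the second minimum?
B: No bond lengths are given for the end, as too few were checked.
A: Then take me through the energies.
B: Numbers mean gas-phase electronic energy, counted from the first minimum. From the first minimum the step takes a climb of 16.8 kcal/mol to the saddle point. One starting conformer underlies the barrier. The step ends 14.9 kcal/mol below its start. The second minimum then faces a return barrier of 31.7 kcal/mol.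
A: Is anything left out of those energies?
B: Zero-point energy is missing from the electronic energies, and a hydrogen moves in this step.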